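In `C1CC1[S-:4].C[S:3][S:5]CC#N>>N#CC[S:5][S:4]C1CC1.C[S-:3]` two bonds change: S4-S5 forms and S5-S3 breaks. The step drawn here, read from left to right, is a thiol-disulfide exchange, in which a thiolate attacks one sulfur of a disulfide and the other sulfur leaves as a thiolate. This calculation treats one thiolate anion and one disulfide in a continuum model of the solvent, with no explicit solvent molecule and with no thiol or added base. Partner A is `[S-:4]C1CC1`, which bears S4, and partner B is `C[S:3][S:5]CC#N`, which bears S3 and S5.

As drawn, S4 carries the negative charge and stands on a three-membered carbon ring. In the other molecule, S5 bears a methylene group with a cyano group on it, and S3 bears a methyl group. S4-S5 is the new bond; S5-S3 is the bond that breaks, and S3 keeps its methyl group. That leaves several open questions. Which way do the electrons run, and which sulfur carries what along the way? How long are the two bonds at the saddle point, and how far has each one come? What does it cost to bend each molecule into that shape? How high is the climb, and where does the step end?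

Take the electrons to begin with. Do they run from partner A to partner B, or the other way? Partner A brings the HOMO of partner A at -4.9 eV at B3LYP-D3(BJ)/ma-def2-SVP (with p functions on hydrogen), and partner B brings the LUMO of partner B at -1.3 eV at B3LYP-D3(BJ)/ma-def2-SVP (with p functions on hydrogen). The gap from the HOMO of partner A to the LUMO of partner B at B3LYP-D3(BJ)/ma-def2-SVP (with p functions on hydrogen), 3.6 eV, is smaller than the gap from the HOMO of partner B to the LUMO of partner A at B3LYP-D3(BJ)/ma-def2-SVP (with p functions on hydrogen), 7.5 eV. The charges are IAO charges and the bond orders are of Wiberg's kind, in the IAO basis, at B3LYP-D3(BJ)/ma-def2-SVP (with p functions on hydrogen). In the calculation, partner A has given up 0.60 e of charge at the transition state, and partner B has taken up 0.60 e of charge at the transition state. Which atoms carry this charge? For the attacking sulfur, the calculation has -0.82 e on S4 at the reactant end of the path and -0.35 e on S4 at the transition state. For the leaving sulfur, it has 0.01 e on S3 at the reactant end of the path and -0.45 e on S3 at the transition state.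

Now the saddle point, which has a single imaginary frequency of 97i cm-1. The optimised structure has 2.45 Å for S4-S5 and 2.54 Å for S5-S3 at the transition state. The ends of the path give S5-S3 at 2.09 Å at the reactant end of the path and S4-S5 at 2.09 Å at the product end of the path. How much of each bond is present at the saddle point? The bond orders are a bond order of 0.52 for S4-S5 at the transition state and a bond order of 0.45 for S5-S3. S4-S5 has covered 52% of the way to its product bond order, and S5-S3 has covered 56% of the way to its product bond order. Where on the way from reactant to product does this structure lie? This is a central transition state.

Energies come next. Unless something else is named, an energy here is an electronic energy at ωB97M-V/def2-TZVP on geometries from B3LYP-D3(BJ)/ma-def2-SVP (with p functions on hydrogen) in a conductor-like polarizable continuum model of water and a barrier is counted from the complex of the two partners; the geometries were optimised in that medium too. What is the price of the bending? The electronic distortion energy of partner B at B3LYP-D3(BJ)/ma-def2-SVP (with p functions on hydrogen) in a conductor-like polarizable continuum model of water, 20.6 kcal/mol, is larger than that of partner A, 0.4 kcal/mol. Against that stands an electronic interaction energy of -23.0 kcal/mol between the two distorted partners at the transition state at B3LYP-D3(BJ)/ma-def2-SVP (with p functions on hydrogen) in a conductor-like polarizable continuum model of water.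

How high is the climb? The step has an 11.7 kcal/mol barrier in electronic energy above the complex of the two partners at ωB97M-V/def2-TZVP//B3LYP-D3(BJ)/ma-def2-SVP (with p functions on hydrogen) in a conductor-like polarizable continuum model of water. And where does it end? The path closes with a reaction energy that comes to 2.1 kcal/mol in electronic energy between the minima at the two ends of the path at ωB97M-V/def2-TZVP//B3LYP-D3(BJ)/ma-def2-SVP (with p functions on hydrogen) in a conductor-like polarizable continuum model of water.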